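Notes to self on the ring opening of `C[CH:9]1[N:8]=[CH:4][NH:1][O:3]1`. On seeing the structures, the forecaster thought of an unassisted heterolysis. It reasoned that the lone pair on N8 would push toward C9 as the carbon-oxygen bond stretches, and that O3 would leave as an anionic oxygen still attached to N1. The forecaster argued that the methyl group on C9 should steady the developing positive character at that carbon. It also thought that the neighbouring nitrogen N1 could share some of the negative charge of O3. The forecaster judged that these helps would not be enough. It pictured a charge-separated product with nothing around it to take up the charges, and it reasoned that the cation part would have to become a linear cumulated unit out of a bent ring nitrogen. The forecaster concluded that the step should be strongly uphill and that the transition state should look like the product. From there it inferred that the barrier would be high, above the cost it assumed for a neutral pericyclic ring opening. It expected the electron push from N8 to keep the barrier from going higher still. The forecaster reasoned that a product-like transition state should already have a very long carbon-oxygen distance, so the saddle point was expected to be late.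

What the drawings say, for reference: `C[CH:9]1[N:8]=[CH:4][NH:1][O:3]1>>C[CH:9]=[N+:8]=[CH:4][NH:1][O-:3]`. The reactant is a five-membered ring in which C9 carries the methyl group and is bonded to both N8 and O3. O3 is bonded to N1, N1 carries a hydrogen and is bonded to C4, and C4 is drawn with a double bond to N8. One bond of the ring, C9-O3, breaks. In the product the chain is open, C9-N8 rises to a double bond, N8 carries the formal positive charge and O3 the formal negative one.

Now the calculation, geometry before energy. The optimised path starts with C9-O3 measuring 1.45 Å at the reactant end of the path. The saddle point has C9-O3 measuring 2.12 Å at the transition state. About that distance, the forecast of 2.25 Å for C9-O3 was 0.13 Å too long, which counts as a hit.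

A word on terms before going on: by bond order is meant the Wiberg bond order in the IAO basis, by charge the IAO charge. The breaking bond keeps a bond order of 0.37 for C9-O3 at the transition state. The two bonds at N8 come out with a bond order of 1.45 for C9-N8 and a bond order of 1.46 for C4-N8. On the other side of the ring the computed structure shows a bond order of 1.34 for N1-C4 and a bond order of 1.14 for N1-O3. For the course of these changes, along the path the bonds change in one stage. The oxygen goes from a charge of -0.33 e on O3 at the reactant end of the path to a charge of -0.48 e on O3 at the transition state. For the carbon it leaves, I note a charge of 0.20 e on C9 at the reactant end of the path and a charge of 0.14 e on C9 at the transition state. By these charges, the forecaster's guess that positive character would develop at C9 does not hold.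

How far along is the saddle point? In terms of the breaking bond, C9-O3 has covered 69% of the way to its product bond order. The blind forecast that the transition state would be late holds: the saddle point is late.

Energies come next, and the convention needs stating once: barriers are counted from the minimum at the reactant end of the path; unless something else is named they are given in electronic energy, in the gas phase, at B3LYP-D3(BJ)/def2-SVP. The two ends of the path are separated by a reaction energy in electronic energy between the minima at the two ends of the path at B3LYP-D3(BJ)/def2-SVP in the gas phase that comes to 9.1 kcal/mol. Getting over the saddle point costs a barrier of 22.6 kcal/mol in electronic energy above the minimum at the reactant end of the path at B3LYP-D3(BJ)/def2-SVP in the gas phase. On the height of the climb, the blind forecast of 38.0 kcal/mol for the barrier in electronic energy above the minimum at the reactant end of the path at B3LYP-D3(BJ)/def2-SVP in the gas phase was 15.4 kcal/mol too high. For steps of this kind the more reliable ωB97M-V/def2-TZVP puts the reaction energy about 7 kcal/mol higher than B3LYP-D3(BJ)/def2-SVP does, which would make it about +16 kcal/mol for this step. ωB97M-V/def2-TZVP also gives this step a barrier of 29.0 kcal/mol.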